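`COC(N=[C:1]=[N:2]C)OC.[O:9]=[CH:3][OH:4]`

In the step as drawn, a methyl group sits on N2, C3 carries one hydrogen, and C1 stands between two nitrogens: `COC(N=[C:1]=[N:2]C)OC.[O:9]=[CH:3][OH:4]>>COC(/N=[C:1](/[NH:2]C)[O:9][CH:3]=[O:4])OC`. The step drawn here, read from left to right, is an addition of a carboxylic acid to a carbodiimide over a ring of six, giving the O-acylisourea. The left side has two molecules. One is the carbodiimide `C[N:2]=[C:1]=NC(OC)OC`, where C1 is the central carbon, double-bonded to N2 on one side and to an unlabelled nitrogen on the other. That unlabelled nitrogen carries a carbon with two methoxy groups and one hydrogen. The other molecule is formic acid, `[O:9]=[CH:3][OH:4]`, with O9 as its carbonyl oxygen, O4 as its hydroxyl oxygen and H4 on O4. The right side has one molecule, `C[NH:2]/[C:1](=N/C(OC)OC)[O:9][CH:3]=[O:4]`. H4 passes from O4 to N2: O4-H4 is gone and N2-H4 is new. C1-O9 is the other new bond, and it ties the acid's carbonyl oxygen to C1. N2-C1 drops to a single bond, O9-C3 drops to a single bond, and C3-O4 rises to a double bond. On the product side, C1 carries three heteroatoms: N2, O9 and, by a double bond, the unlabelled nitrogen. N2 carries its methyl group and the former H4, and O9 leads on to C3. The energies are electronic, in the gas phase; the two levels differ in how the energy is computed, not in the structures: the geometries are those of B3LYP-D3(BJ)/def2-SVP; by reaction energy is meant the difference between the separate, relaxed molecules of the two sides. This step's reaction energy reads -15.7 kcal/mol at B3LYP/def2-SVP and -20.5 kcal/mol at B3LYP-D3(BJ)/def2-SVP: the reaction energy shifts by -4.8 kcal/mol. For this class (71 counted steps), the median shift is -5.4 kcal/mol, with eight of ten between -6.2 kcal/mol and -4.8 kcal/mol; not among those counted, this step lies at the upper end of that span. Given a further step of the class, the class's rule gives that step's reaction energy at B3LYP-D3(BJ)/def2-SVP as the one at B3LYP/def2-SVP less 5.4 kcal/mol, usually to within 0.8 kcal/mol, that span's farthest reach from its median; the margin tells how well the one level can stand in for the other in this class, not how accurate either is. On this step: -15.7 kcal/mol less 5.4 kcal/mol gives -21.1 kcal/mol, where B3LYP-D3(BJ)/def2-SVP gives -20.5 kcal/mol, a gap of 0.6 kcal/mol, inside the margin; if the 5.4 kcal/mol is left out, the gap comes to 4.8 kcal/mol.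

How often such an estimate holds was counted on some computed cases of the class; for further cases it may hold less often.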